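I start with what the forecaster could see. It had the drawn structures, the list of bonds that change, the method and the medium. It had no energy, no length and no bond order from any calculation. I put myself in the same position and read the structures.

The reactant is `C=[C:8](/[CH:1]=[CH:2]\C)[CH:9](C)[OH:5]`. The carbinol carbon C9 carries the hydroxyl group, O5 with H5. C9 is bonded to C8. C8 is bonded to C1, and C1 is doubly bonded to C2. I count round: H5, O5, C9, C8, C1, C2. Six atoms, so H5 can reach C2 through a ring of six reacting atoms. The products are `C[CH:9]=[O:5]` and `C=[C:8]=[CH:1][CH2:2]C`. The bookkeeping is plain. C2-H5 forms. O5-H5 breaks. C9-C8 breaks. C9-O5 rises to a double bond. C8-C1 rises to a double bond. C1-C2 drops to a single bond.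

Now the forecast. The forecaster pictured a cyclic flow of electrons round these six atoms. It reasoned that cleaving a strong carbon-carbon bond should need much thermal activation. It thought the new carbonyl group would pay back only part of that cost. It argued that the cumulated product should be worse off than the conjugated reactant, and that this would push the barrier above the usual value for a fragmentation of this kind. For the geometry, the forecaster expected the hydrogen roughly midway between O5 and C2, with a forming bond that would still exceed a normal carbon-hydrogen length. It expected C9-C8 to be stretched yet still partly bonded. The forecaster judged that the transition state would be central.

I go to the geometry of the saddle point. I begin with the hydrogen. The optimised reactant has O5-H5 at 0.97 Å at the reactant end of the path. At the top of the path I find O5-H5 at 1.33 Å at the transition state and C2-H5 at 1.28 Å. On the new bond to carbon, the forecast of 1.45 Å for C2-H5 was 0.17 Å too long.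

Next, the carbon-carbon bond. It starts with C9-C8 at 1.52 Å at the reactant end of the path. The saddle point shows C9-C8 at 2.10 Å at the transition state. The forecast of 2.10 Å for C9-C8 was exactly right, which counts as a hit.

What moves at the top? The structure has a single imaginary frequency of 1090i cm-1. In that motion, of the stretching of the three forming and breaking bonds in the imaginary mode, O5-H5 makes up 55%, and of the stretching of the three forming and breaking bonds in the imaginary mode, C9-C8 makes up 4%.

How far have the bonds come? A convention is needed here: by bond order is meant the Wiberg bond order in the IAO basis, by charge the IAO charge, at B3LYP-D3(BJ)/def2-SVP. Bond by bond, C2-H5 has made 54% of its change in bond order at the transition state, O5-H5 has made 60% of its change in bond order, and C9-C8 has made 57% of its change in bond order. Averaged, the three forming and breaking bonds have made 57% of their change in bond order on average. As to where the saddle point lies, the blind forecast that the transition state would be central holds: the transition state is central.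

The energy remains. I fix the convention: barriers are counted from the minimum at the reactant end of the path; unless something else is named they are given in electronic energy, in the gas phase, at ωB97M-V/def2-TZVP//B3LYP-D3(BJ)/def2-SVP. Between the ends of the path the calculation gives a reaction energy of 20.6 kcal/mol in electronic energy between the minima at the two ends of the path at ωB97M-V/def2-TZVP//B3LYP-D3(BJ)/def2-SVP in the gas phase. The climb comes out as a barrier of 57.1 kcal/mol in electronic energy above the minimum at the reactant end of the path at ωB97M-V/def2-TZVP//B3LYP-D3(BJ)/def2-SVP in the gas phase. For this height, the blind forecast of 46.0 kcal/mol for the barrier in electronic energy above the minimum at the reactant end of the path at ωB97M-V/def2-TZVP//B3LYP-D3(BJ)/def2-SVP in the gas phase was 11.1 kcal/mol too low.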